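What sits on the reacting atoms in `CC/[N:2]=[C:6](\C)[N:8](C)[C:7](=O)c1ccncc1>>CC[N:2](/[C:6](C)=[N:8]/C)[C:7](=O)c1ccncc1`? On the left, N2 carries an ethyl group and is drawn double to C6. C6 carries a methyl group. N8 carries a methyl group and the carbonyl carbon C7, and C7 carries a pyridine ring.

The step drawn here, read from left to right, is a 1,3-shift of an acyl group between the two nitrogens of an amidine.

Which bonds change? C7-N2 forms and C7-N8 breaks. N8-C6 rises to a double bond, and C6-N2 drops to a single bond.

How hard should that shift be? The forecaster pictured the lone pair of N2 attacking C7 through a ring of N2, C6, N8 and C7. It reasoned that the pyridine ring would make C7 more electrophilic. The forecaster argued that the amidine would be a strong internal nucleophile. It expected the ring to be costly, and it expected the conjugation of N8 with the carbonyl to be lost before a new one had formed.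

Where should the step end? The forecaster reasoned that the two sides would be nearly the same compound. It thought that ethyl in place of methyl on the acylated nitrogen would take more room beside the carbonyl and would donate slightly better. The forecaster judged that these effects would largely cancel, and it concluded that the step would run very slightly downhill.

How high is the barrier in the calculation? Energies are given in electronic energy at ωB97M-V/def2-TZVP//B3LYP-D3(BJ)/def2-SVP in the gas phase, unless something else is named, and a barrier is counted from the reactant at its lowest located minimum. The calculation gives a barrier in electronic energy above the reactant at its lowest located minimum at ωB97M-V/def2-TZVP//B3LYP-D3(BJ)/def2-SVP in the gas phase that comes to 27.8 kcal/mol. The blind forecast of 30.0 kcal/mol for the barrier in electronic energy above the reactant at its lowest located minimum at ωB97M-V/def2-TZVP//B3LYP-D3(BJ)/def2-SVP in the gas phase came out 2.2 kcal/mol too high.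

From which point can the climb be counted? The minimum at the reactant end of the path is a starting point of its own. From there comes a barrier in electronic energy above the minimum at the reactant end of the path at ωB97M-V/def2-TZVP//B3LYP-D3(BJ)/def2-SVP in the gas phase that comes to 27.1 kcal/mol.

What do other levels give on the same geometries? On the geometries optimised at B3LYP-D3(BJ)/def2-SVP, the saddle point's and those of the minima on both sides, the barrier in electronic energy above the reactant at its lowest located minimum in the gas phase comes to 27.2 kcal/mol at B3LYP-D3(BJ)/def2-SVP, 26.3 kcal/mol at B3LYP/6-31G(d), 28.1 kcal/mol at B3LYP-D3(BJ)/6-31G(d), 29.5 kcal/mol at M06-2X/6-31G(d) and 27.8 kcal/mol at ωB97M-V/def2-TZVP. Each of these can be set against the level at which the geometries were optimised. In electronic energy in the gas phase, the change from B3LYP-D3(BJ)/def2-SVP to B3LYP/6-31G(d)//B3LYP-D3(BJ)/def2-SVP moves the barrier, counted from the reactant at its lowest located minimum, by 0.9 kcal/mol, which counts as about the same. In electronic energy in the gas phase, the change from B3LYP-D3(BJ)/def2-SVP to B3LYP-D3(BJ)/6-31G(d)//B3LYP-D3(BJ)/def2-SVP moves the barrier, counted from the reactant at its lowest located minimum, by 0.9 kcal/mol, which counts as about the same. In electronic energy in the gas phase, the change from B3LYP-D3(BJ)/def2-SVP to M06-2X/6-31G(d)//B3LYP-D3(BJ)/def2-SVP raises the barrier, counted from the reactant at its lowest located minimum, by 2.3 kcal/mol.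

Where does the step lead? The step has a reaction energy of -1.0 kcal/mol in electronic energy between the minima at the two ends of the path at ωB97M-V/def2-TZVP//B3LYP-D3(BJ)/def2-SVP in the gas phase. It also shows a reaction energy of -0.9 kcal/mol in electronic energy between the minima at the two ends of the path at B3LYP-D3(BJ)/def2-SVP in the gas phase. The two sides show a reaction energy of -1.4 kcal/mol in electronic energy between the separate, relaxed molecules of the two sides at ωB97M-V/def2-TZVP//B3LYP-D3(BJ)/def2-SVP in the gas phase. The blind forecast of -0.3 kcal/mol for the reaction energy in electronic energy between the separate, relaxed molecules of the two sides at ωB97M-V/def2-TZVP//B3LYP-D3(BJ)/def2-SVP in the gas phase came out 1.1 kcal/mol too high, which counts as a hit.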